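`O=[C:4]=[C:6](F)F.COC(OC)[C:7]#[CH:1]`

Two fluorine atoms sit on C6 of the ketene, and C6 is double-bonded to C4, which carries the oxygen. On the alkyne, C1 bears a hydrogen, while C7 bears a carbon with two methoxy groups and one hydrogen. The step is drawn as `O=[C:4]=[C:6](F)F.COC(OC)[C:7]#[CH:1]>>COC(OC)[C:7]1=[CH:1][C:4](=O)[C:6]1(F)F`. The step drawn here, read from left to right, is a [2+2] cycloaddition of a ketene with an alkyne to a cyclobutenone. The drawn product holds a four-membered ring with a ketone group in it.

Two bonds form, C6-C7 and C4-C1, so the carbon with the two fluorine atoms ends up joined to the carbon that bears the dimethoxymethyl group, and the carbon with the oxygen ends up joined to the carbon with the hydrogen. C6-C4 drops to a single bond. C1-C7 is drawn triple in the alkyne and double in the ring. C4 keeps its oxygen and C6 keeps its two fluorine atoms on both sides of the drawing, and the two methoxy groups appear unchanged. The drawing leaves open how these changes are spread along the path and what energy the path demands.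

Two conventions apply to all that comes next. The level is B3LYP-D3(BJ)/def2-SVP in the gas phase, the energies are given in electronic energy and a barrier is counted from the complex of the two partners, unless something else is named. The bond orders are of Wiberg's kind, in the IAO basis.

Where on the way between the two ends does the transition state stand? The transition state lies at 17% of the stretch of the path in which the bonds change. How high must the path climb to reach it? The calculation places there a 9.3 kcal/mol barrier in electronic energy above the complex of the two partners at B3LYP-D3(BJ)/def2-SVP in the gas phase. Beside that figure stands a 12.0 kcal/mol barrier in electronic energy above the complex of the two partners at ωB97M-V/def2-TZVP//B3LYP-D3(BJ)/def2-SVP in the gas phase. How far have the two forming bonds come in bond order at the transition state? The two forming bonds have made 21% of their change in bond order at the transition state, on average: by that measure (under 40% early, over 60% late) it is early; where it lies on the way, in per cent of the stretch, is another measure.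

Do C6-C7 and C4-C1 change together, or one after the other? Along the path C6-C7 lags behind C4-C1. The path runs in two stages through a single transition state, with no minimum between them. At what point of the stretch does each of the two bonds reach the midpoint of its change? C4-C1 reaches half of its change at 23% of the stretch of the path in which the bonds change, and C6-C7 reaches half of its change at 65% of that stretch.

With an eye on C4-C1, once 25% of the stretch of the path in which the bonds change lies behind, the electronic energy at B3LYP-D3(BJ)/def2-SVP in the gas phase has come to 7.0 kcal/mol above the complex of the two partners; C6-C7 measures 2.72 Å (bond order 0.17), C4-C1 measures 1.74 Å (0.59). The ring as drawn closes through C6-C7, and that bond is the one to keep in view from here. With C6-C7 in view, once 100% of that stretch lies behind, the energy has come to -40.3 kcal/mol; C6-C7 measures 1.65 Å (bond order 0.88), C4-C1 measures 1.49 Å (1.00). At 100% of that stretch the path is not yet at its end: the energy there lies 27.6 kcal/mol above the minimum at the product end of the path. The calculation gives a -67.9 kcal/mol reaction energy in electronic energy between the minima at the two ends of the path at B3LYP-D3(BJ)/def2-SVP in the gas phase.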